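`C[S@H+:5][Si-:9](c1cccc(F)c1)c1cccc(F)c1`

Note to self, the drawing comes first, starting with the groups at the reacting atoms: a methyl group on S5 and two meta-fluorophenyl rings on Si9, in `C[S@H+:5][Si-:9](c1cccc(F)c1)c1cccc(F)c1>>C[S:5][SiH:9](c1cccc(F)c1)c1cccc(F)c1`.

As drawn, from left to right, this step is a shift of a hydrogen from sulfur to silicon in the Lewis adduct of a silylene with a single thiol molecule, the second half of the insertion into the S-H bond, computed in the gas phase.

The left side is one molecule carrying two formal charges, plus on S5 and minus on Si9. S5 has three bonds there, one of them to H5, and the drawing gives it a defined configuration. Si9 also has three bonds on that side, none of them to hydrogen. Written out as a Lewis structure, the left side has one lone pair on S5 and one lone pair on Si9.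

The right side is one neutral molecule, with no formal charge on any atom. Its new bond is Si9-H5, which brings Si9 to four bonds. The bond that is gone is S5-H5, which leaves S5 with two bonds and no stereo mark. With two identical rings on it, Si9 carries no stereo mark on this side either. The Lewis structure on the right has two lone pairs on S5 and none on Si9. H5 is the one atom that changes partner: it is bound to sulfur on the left and to silicon on the right. One bond forms and one breaks, and H5 is an end of each.

The geometries, the harmonic frequencies and the energies all come from one level, B3LYP-D3(BJ)/def2-SVP in the gas phase; the two reaction energies told here are taken between the reactant and the product, each at its lowest located minimum, as the product side's energy less the reactant side's; the class is one in which one molecule becomes another. A correction of +0.4 kcal/mol leads from this step's reaction energy of -46.8 kcal/mol in electronic energy to -46.4 kcal/mol with zero-point energy. With the count of molecules unchanged no vibration is won from free motion or lost to it; each vibration holds zero-point energy even at absolute zero, and the correction comes from how stiff the vibrations are on either side. Across all classes, over 17,607 computed steps in which one molecule becomes another (none larger than 26 non-hydrogen atoms), the median of the corrections is 0.0 kcal/mol and four in five fall between -0.9 kcal/mol and +1.9 kcal/mol; for a step whose class is not counted, that gives the rule by the count of molecules: the electronic reaction energy as it stands, margin 1.9 kcal/mol. Among 141 counted steps of this class the median correction is +0.8 kcal/mol; +0.7 kcal/mol to +1.0 kcal/mol holds four in five; this step's own correction lies under that range. To estimate the reaction energy with zero-point energy of a further step of this class, add 0.8 kcal/mol to its electronic reaction energy and allow a margin of 0.2 kcal/mol (how far that range reaches from its median: at least four in five of the counted steps stay within that margin); neither margin says how accurate a reaction energy is at this level: each measures the spread of the correction. Here the rule by the count of molecules leaves -46.8 kcal/mol as it stands, and the calculation gives -46.4 kcal/mol: a gap of 0.4 kcal/mol, inside that rule's margin of 1.9 kcal/mol. The class's rule, worked likewise: -46.8 kcal/mol plus 0.8 kcal/mol gives -46.0 kcal/mol, and that lies 0.4 kcal/mol from the computed -46.4 kcal/mol, outside the class's margin of 0.2 kcal/mol; here the two rules come equally near.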